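Start with what sits on the reacting atoms in `C[N:1]([CH2:2][CH:6]=[CH2:5])[C:7](c1ccccc1F)=[CH2:9]>>C/[N:1]=[C:7](/c1ccccc1F)[CH2:9][CH2:5][CH:6]=[CH2:2]`. On the left, N1 carries a methyl group, an allyl chain running C2, C6, C5, and the carbon C7. C7 bears a fluorophenyl group and a double bond to the methylene end C9. On the right, N1 still holds its methyl group and has a double bond to C7, C7 keeps the fluorophenyl group, and C9 is now joined to C5, with a new double bond between C6 and the end C2. The step drawn here, read from left to right, is a Claisen-type [3,3]-sigmatropic rearrangement of an allyl vinyl or allyl aryl ether, sulfide or amine.

Which bonds must change? C9-C5 forms and N1-C2 breaks. C7-N1 rises to a double bond and C9-C7 drops to a single bond. C2-C6 rises to a double bond and C6-C5 drops to a single bond. The reacting atoms form a ring of six atoms at the transition state, and that ring is a boat: its atoms lie roughly as in the boat form of cyclohexane.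

What would you expect from this drawing alone? The forecaster reasoned that the nitrogen could only weakly stabilise a partly separated allyl fragment, so the step should stay concerted. It expected bond breaking to run ahead of bond making, with N1-C2 stretched further than C9-C5 is formed. The forecaster argued that the new carbon-nitrogen double bond would make the step strongly downhill, and it concluded that the transition state should lie early. The forecaster judged that the boat would cost some energy, so the barrier should sit somewhat above what a chair would give.

For everything that comes, energies are given in electronic energy at B3LYP-D3(BJ)/def2-SVP in the gas phase and a barrier is counted from the minimum at the reactant end of the path, unless something else is named. Likewise, charges are IAO charges and bond orders are Wiberg bond orders in the IAO basis.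

Where does the transition state lie? The transition state lies at 48% of the stretch of the path in which the bonds change. The blind forecast that the transition state would be early does not hold: early or late is judged here by the bond orders: on average the two forming and breaking bonds have come 47% of their way at the transition state (early under 40%, late over 60%), which makes it central; the place on the way, in per cent of the stretch, is a second measure.

Now turn your eye to C9-C5 and N1-C2. 49% of the way along the stretch of the path in which the bonds change, the electronic energy at B3LYP-D3(BJ)/def2-SVP in the gas phase lies 39.1 kcal/mol above the minimum at the reactant end of the path; C9-C5 measures 2.34 Å (bond order 0.35), N1-C2 measures 2.15 Å (0.37).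

How high is the climb? One answer is a 45.3 kcal/mol barrier at ωB97M-V/def2-TZVP//B3LYP-D3(BJ)/def2-SVP in the gas phase, in electronic energy, above the minimum at the reactant end of the path. Next to it stands a 39.2 kcal/mol barrier at B3LYP-D3(BJ)/def2-SVP in the gas phase, in electronic energy, above the minimum at the reactant end of the path. The blind forecast of 31.0 kcal/mol for the barrier in electronic energy above the minimum at the reactant end of the path at B3LYP-D3(BJ)/def2-SVP in the gas phase was 8.2 kcal/mol too low.

Do the bonds change together or one after the other? N1-C2 reaches half of its change at 40% of the stretch of the path in which the bonds change, and C9-C5 reaches half of its change at 59% of that stretch. The blind forecast that N1-C2 would change before C9-C5 along the path holds: along the path N1-C2 changes before C9-C5.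

Now take the descent, with your eye still on C9-C5 and N1-C2. 98% of the way along the stretch of the path in which the bonds change, the electronic energy at B3LYP-D3(BJ)/def2-SVP in the gas phase lies 12.4 kcal/mol above the minimum at the reactant end of the path; C9-C5 measures 1.71 Å (bond order 0.90), N1-C2 measures 2.60 Å (0.03).

From the point at 98% of that stretch the energy has 18.2 kcal/mol yet to fall to the minimum at the product end of the path. Overall the calculation gives a reaction energy of -5.8 kcal/mol at B3LYP-D3(BJ)/def2-SVP in the gas phase, in electronic energy, between the minima at the two ends of the path. The blind forecast that the path would run in one stage holds: the path runs in one stage.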